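`O=C[C@@H:7]([O:6][CH:9]=[CH2:1])[CH:3]=[CH2:4]`

Let us draw the ring in which the bonds change: C1, C9, O6, C7, C3, C4, six atoms, and in the saddle point they close up as a boat, with the aldehyde group on C7 turned s-cis to the forming C7-C3 double bond. Our starting compound is `O=C[C@@H:7]([O:6][CH:9]=[CH2:1])[CH:3]=[CH2:4]`. O6 joins the vinyl group, C9 and C1, to C7, and C7 also carries the vinyl group C3 and C4 and an aldehyde group that stays outside the ring. On the product side we write `O=C/[CH:7]=[CH:3]/[CH2:4][CH2:1][CH:9]=[O:6]`. Reading one drawing against the other, C1-C4 forms and O6-C7 breaks. C9-O6 rises to a double bond, and so does C7-C3. C1-C9 drops to a single bond, and C3-C4 does likewise. The whole step is `O=C[C@@H:7]([O:6][CH:9]=[CH2:1])[CH:3]=[CH2:4]>>O=C/[CH:7]=[CH:3]/[CH2:4][CH2:1][CH:9]=[O:6]`.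

Now to what we really want to discuss. How high is the barrier of this one saddle point, and how many correct answers does that question have? What does the kind of energy do to the figure, and what does the level of theory do?

We need a convention before anything else: what follows is electronic energy at ωB97M-V/def2-TZVP on geometries from B3LYP-D3(BJ)/def2-SVP in the gas phase wherever nothing else is named, with each barrier counted from the reactant at its lowest located minimum. Under that convention the calculation gives a barrier in electronic energy above the reactant at its lowest located minimum at ωB97M-V/def2-TZVP//B3LYP-D3(BJ)/def2-SVP in the gas phase that comes to 35.6 kcal/mol.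

We keep the level and walk through the kinds of energy. Next on the board comes a barrier in electronic energy with zero-point energy above the reactant at its lowest located minimum at ωB97M-V/def2-TZVP//B3LYP-D3(BJ)/def2-SVP in the gas phase that comes to 34.6 kcal/mol. Thermal terms bring us to a barrier in enthalpy above the reactant at its lowest located minimum at ωB97M-V/def2-TZVP//B3LYP-D3(BJ)/def2-SVP in the gas phase that comes to 34.2 kcal/mol. With the low modes handled the other way we write a barrier in free energy (low modes after Grimme, 1 atm) above the reactant at its lowest located minimum at ωB97M-V/def2-TZVP//B3LYP-D3(BJ)/def2-SVP in the gas phase that comes to 35.3 kcal/mol. Then there is the standard state. For a free energy of dissolved species, the standard state is the agreed reference concentration of one mole per litre, in place of the reference pressure used for a gas. For our step, with one molecule on either side of the climb, we note a barrier in free energy (harmonic, 1 M) above the reactant at its lowest located minimum at ωB97M-V/def2-TZVP//B3LYP-D3(BJ)/def2-SVP in the gas phase that comes to 35.8 kcal/mol.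

Now we hold the geometries fixed and change the level instead. Side by side, on the geometries optimised at B3LYP-D3(BJ)/def2-SVP, the saddle point's and those of the minima on both sides, the barrier in electronic energy above the reactant at its lowest located minimum in the gas phase comes to 26.6 kcal/mol at B3LYP-D3(BJ)/def2-SVP, 25.3 kcal/mol at B3LYP-D3(BJ)/6-31G(d), 36.1 kcal/mol at M06-2X/6-31G(d), 34.7 kcal/mol at ωB97X-D/def2-TZVP and 35.6 kcal/mol at ωB97M-V/def2-TZVP. Against the geometry's own level we can write the shifts one at a time. With the other small basis, in electronic energy in the gas phase, the change from B3LYP-D3(BJ)/def2-SVP to B3LYP-D3(BJ)/6-31G(d)//B3LYP-D3(BJ)/def2-SVP lowers the barrier, counted from the reactant at its lowest located minimum, by 1.3 kcal/mol. For the next functional, in electronic energy in the gas phase, the change from B3LYP-D3(BJ)/def2-SVP to M06-2X/6-31G(d)//B3LYP-D3(BJ)/def2-SVP raises the barrier, counted from the reactant at its lowest located minimum, by 9.5 kcal/mol. Then, in electronic energy in the gas phase, the change from B3LYP-D3(BJ)/def2-SVP to ωB97X-D/def2-TZVP//B3LYP-D3(BJ)/def2-SVP raises the barrier, counted from the reactant at its lowest located minimum, by 8.1 kcal/mol.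

One entry is still missing from our column of kinds, and we close the board with it: the computed value is a barrier in free energy (harmonic, 1 atm) above the reactant at its lowest located minimum at ωB97M-V/def2-TZVP//B3LYP-D3(BJ)/def2-SVP in the gas phase that comes to 35.8 kcal/mol.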